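`Br[C:4]#[N+:6][O-:5].COC(=O)[C:1]1=[CH:9]C(=O)C=CC1=O`

Two bonds have to be made, C4-C9 and O5-C1, and the step to examine is `Br[C:4]#[N+:6][O-:5].COC(=O)[C:1]1=[CH:9]C(=O)C=CC1=O>>COC(=O)[C@:1]12C(=O)C=CC(=O)[C@H:9]1[C:4](Br)=[N:6][O:5]2`. No bond is drawn as broken outright. C9-C1 drops to a single bond, and C4-N6 stands triple on the left and double on the right. Read the drawing atom by atom.

In the left partner, C4 carries the bromine and is bound to N6, and N6 is bound to O5; N6 has a formal positive charge and O5 a formal negative one. In the other partner, a six-membered carbon ring holds two ring carbonyl groups. C1 carries the ester group and C9 carries a hydrogen, and each of these two atoms is bound to one of the ring carbonyl carbons. The ring's second double bond, between the two remaining carbons, stands unchanged on the right. On the right, C4 is bound to C9 and O5 to C1, and a new ring of five atoms runs C1, C9, C4, N6, O5. The bromine stays on C4, and the ester group stays on C1.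

The step drawn here, read from left to right, is a 1,3-dipolar cycloaddition of a nitrile oxide to an alkene.

A sceptic asks first what the numbers stand on: barriers are counted from the complex of the two partners; unless something else is named they are given in electronic energy, in the gas phase, at B3LYP-D3(BJ)/def2-SVP. The bond orders are of Wiberg's kind, in the IAO basis.

How far apart do C4 and C9 stand, and O5 and C1? In the calculation, the point at 1% of the stretch of the path in which the bonds change has an electronic energy at B3LYP-D3(BJ)/def2-SVP in the gas phase of 3.8 kcal/mol above the complex of the two partners, with 2.54 Å for C4-C9 (bond order 0.07), 2.59 Å for O5-C1 (0.05).

Where does the transition state lie? The transition state is reached at 30% of the stretch of the path in which the bonds change.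

How high does that saddle point stand? The calculation gives a barrier of 8.1 kcal/mol in electronic energy above the complex of the two partners at B3LYP-D3(BJ)/def2-SVP in the gas phase. Right beside it stands a barrier of 11.4 kcal/mol in electronic energy above the complex of the two partners at ωB97M-V/def2-TZVP//B3LYP-D3(BJ)/def2-SVP in the gas phase.

And how far have the bond changes come there? Judged by how far the bond changes have come at the transition state, 25% on average (under 40% early, over 60% late), the transition state is early; the per cent of the stretch says where it lies on the way, which is another measure.

Do C4-C9 and O5-C1 change together, or one after the other? Along the path C4-C9 changes before O5-C1.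

And where exactly is each of the two bonds half changed? C4-C9 is half changed at 42% of the stretch of the path in which the bonds change, and O5-C1 is half changed at 61% of that stretch. Along the path the bonds change in one stage.

What do C4-C9 and O5-C1 measure once the saddle point lies behind? The point at 48% of the stretch of the path in which the bonds change has an electronic energy at B3LYP-D3(BJ)/def2-SVP in the gas phase of 3.9 kcal/mol above the complex of the two partners, with 1.90 Å for C4-C9 (bond order 0.59), 2.20 Å for O5-C1 (0.34).

From the point at 48% of that stretch the energy has 36.7 kcal/mol yet to fall to the minimum at the product end of the path. For the whole path, the calculation finds a reaction energy in electronic energy between the minima at the two ends of the path at B3LYP-D3(BJ)/def2-SVP in the gas phase that comes to -32.8 kcal/mol. With the geometries unchanged, a better level, ωB97M-V/def2-TZVP, gives this step a reaction energy of -43.6 kcal/mol.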